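The ring of `O=[C:8]1[O:4][CH2:3][CH:6]=[CH:1][C@H:9]1C(F)(F)F` has six atoms. Its ester group consists of the carbonyl carbon C8 and the ring oxygen O4, and O4 is bonded to the methylene carbon C3. The trifluoromethyl group sits on C9, which is bonded to C8 and to C1, and a double bond joins C1 and C6. Two bonds break, C9-C8 and C3-O4. C9-C1, C6-C3 and O4-C8 each rise to a double bond, and C1-C6 drops to a single bond, so carbon dioxide departs and a diene remains.

The forecaster pictured one cyclic transition state in which both bonds would break. The forecaster judged the effects of the trifluoromethyl group to be small. It reasoned that carbon dioxide would be a good leaving fragment and would bring the barrier beneath those of all-carbon retro cycloadditions. The forecaster reasoned that two sigma bonds would be traded for two pi bonds. It concluded that the fragmentation would be uphill in electronic energy.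

What follows is electronic energy at ωB97M-V/def2-TZVP on geometries from B3LYP-D3(BJ)/def2-SVP in the gas phase wherever nothing else is named, with each barrier counted from the reactant at its lowest located minimum. The fragmentation has to cross a barrier of 52.2 kcal/mol in electronic energy above the reactant at its lowest located minimum at ωB97M-V/def2-TZVP//B3LYP-D3(BJ)/def2-SVP in the gas phase. The blind forecast of 38.0 kcal/mol for the barrier in electronic energy above the reactant at its lowest located minimum at ωB97M-V/def2-TZVP//B3LYP-D3(BJ)/def2-SVP in the gas phase came out 14.2 kcal/mol too low. Across the whole reaction, the calculation arrives at a reaction energy in electronic energy between the separate, relaxed molecules of the two sides at ωB97M-V/def2-TZVP//B3LYP-D3(BJ)/def2-SVP in the gas phase that comes to 1.1 kcal/mol. The blind forecast of 6.0 kcal/mol for the reaction energy in electronic energy between the separate, relaxed molecules of the two sides at ωB97M-V/def2-TZVP//B3LYP-D3(BJ)/def2-SVP in the gas phase came out 4.9 kcal/mol too high.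

The same saddle point can be quoted in other kinds of energy. Adding the vibrational zero point yields a barrier of 49.5 kcal/mol in electronic energy with zero-point energy above the reactant at its lowest located minimum at ωB97M-V/def2-TZVP//B3LYP-D3(BJ)/def2-SVP in the gas phase. The next kind brings a barrier of 49.7 kcal/mol in enthalpy above the reactant at its lowest located minimum at ωB97M-V/def2-TZVP//B3LYP-D3(BJ)/def2-SVP in the gas phase. The harmonic treatment then gives a barrier of 49.3 kcal/mol in free energy (harmonic, 1 atm) above the reactant at its lowest located minimum at ωB97M-V/def2-TZVP//B3LYP-D3(BJ)/def2-SVP in the gas phase, and the Grimme treatment gives a barrier of 49.4 kcal/mol in free energy (low modes after Grimme, 1 atm) above the reactant at its lowest located minimum at ωB97M-V/def2-TZVP//B3LYP-D3(BJ)/def2-SVP in the gas phase. The standard state of a free energy for a dissolved species is a fixed reference concentration, in place of the fixed reference pressure used for a gas. On that reference, the two treatments give a barrier of 49.3 kcal/mol in free energy (harmonic, 1 M) above the reactant at its lowest located minimum at ωB97M-V/def2-TZVP//B3LYP-D3(BJ)/def2-SVP in the gas phase and a barrier of 49.4 kcal/mol in free energy (low modes after Grimme, 1 M) above the reactant at its lowest located minimum at ωB97M-V/def2-TZVP//B3LYP-D3(BJ)/def2-SVP in the gas phase.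

The remaining variable is the level of theory. Keeping the structures of the saddle point and of the minima on both sides as B3LYP-D3(BJ)/def2-SVP gave them, the barrier in electronic energy above the reactant at its lowest located minimum in the gas phase is 46.2 kcal/mol at B3LYP-D3(BJ)/def2-SVP, 43.9 kcal/mol at B3LYP-D3(BJ)/def2-TZVP, 50.4 kcal/mol at ωB97X-D/6-311+G(d,p), 51.7 kcal/mol at ωB97X-D/def2-TZVP and 52.2 kcal/mol at ωB97M-V/def2-TZVP. Measured against the level of the geometries, in electronic energy in the gas phase, the change from B3LYP-D3(BJ)/def2-SVP to B3LYP-D3(BJ)/def2-TZVP//B3LYP-D3(BJ)/def2-SVP lowers the barrier, counted from the reactant at its lowest located minimum, by 2.3 kcal/mol. In electronic energy in the gas phase, the change from B3LYP-D3(BJ)/def2-SVP to ωB97X-D/6-311+G(d,p)//B3LYP-D3(BJ)/def2-SVP raises the barrier, counted from the reactant at its lowest located minimum, by 4.2 kcal/mol. In electronic energy in the gas phase, the change from B3LYP-D3(BJ)/def2-SVP to ωB97X-D/def2-TZVP//B3LYP-D3(BJ)/def2-SVP raises the barrier, counted from the reactant at its lowest located minimum, by 5.6 kcal/mol.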